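Which bonds have to be made and broken in `C/[CH:5]=[CH:9]/[CH2:1][S@@:3](C)=[O:8]>>C[C@@H:5]([CH:9]=[CH2:1])[O:8][S:3]C`?

The step drawn here, read from left to right, is a [2,3]-sigmatropic rearrangement of an allylic sulfoxide or selenoxide (the Mislow-Evans type).

C5-O8 forms and C1-S3 breaks. What are the two molecules around these bonds? On the left, `C/[CH:5]=[CH:9]/[CH2:1][S@@:3](C)=[O:8]` is an allylic sulfoxide: S3 carries O8, a methyl group and the methylene carbon C1, and C1 is joined to C9 of the carbon-carbon double bond. On the right, `[CH2:1]=[CH:9][C@H:5](C)[O:8][S:3]C` is a sulfenate ester: O8 bridges C5 and S3, and C5 carries a vinyl group that ends in C1.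

Which drawn bond orders change? C5-C9 drops to a single bond, C9-C1 rises to a double bond, and S3-O8 drops to a single bond.

What sits at the reacting atoms? C5 carries a methyl group and one hydrogen, and C9 carries one hydrogen. The double bond on the left is drawn trans. S3 is the drawn stereocentre on the left, and C5 is the drawn stereocentre on the right.

Both levels are run on one set of geometries, from B3LYP-D3(BJ)/def2-SVP; electronic energies in the gas phase are used throughout; by reaction energy is meant the difference between the reactant and the product, each at its lowest located minimum.

This step's reaction energy reads -1.5 kcal/mol at M06-2X/def2-TZVP and 0.1 kcal/mol at ωB97M-V/def2-TZVP: a shift of +1.6 kcal/mol; the reaction energy's sign turns between the two levels.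

For this class (139 counted steps), the median shift is +1.4 kcal/mol and eight of ten fall between 0.0 kcal/mol and +2.2 kcal/mol; among those counted, this step lies inside that span.

For a further step in this class, the class's rule gives its reaction energy at ωB97M-V/def2-TZVP as the one at M06-2X/def2-TZVP plus 1.4 kcal/mol; the margin is 1.4 kcal/mol, as far as that span reaches from the median; what the margin covers is the shift's spread among the counted steps, not the error of either level.

Applied to this step, the rule turns -1.5 kcal/mol into -0.1 kcal/mol (plus 1.4 kcal/mol); the calculation at ωB97M-V/def2-TZVP has 0.1 kcal/mol; 0.2 kcal/mol apart, inside the margin.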